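Student: How far does the barrier for this azide and this alkene differ from one level of theory to another?

Tutor: Let us take it slowly and start with the drawing: `COC(=O)[N:3]=[N+:5]=[N-:7].C/[CH:6]=[CH:1]/C1OCCO1>>COC(=O)[N:3]1[N:5]=[N:7][C@H:1](C2OCCO2)[C@H:6]1C`. In the azide, N3 carries the methoxycarbonyl group, and N7 is the terminal nitrogen. In the alkene, C6 carries a methyl group, while C1 carries a five-membered ring with two oxygen atoms. Two bonds form, N3-C6 and N7-C1. N3-N5 drops to a single bond, and C6-C1 drops to a single bond. The step drawn here, read from left to right, is a 1,3-dipolar cycloaddition of an azide to an alkene.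

At the saddle point the reacting atoms form a ring of five atoms. That saddle point and the minima on both sides were optimised at B3LYP-D3(BJ)/def2-SVP, and every other level is a single point on those geometries. So how high is the barrier at the geometry's own level, and what does each single point give? What reaction energy belongs to each?

Unless something else is named, an energy here is an electronic energy at B3LYP-D3(BJ)/def2-SVP in the gas phase and a barrier is counted from the separated molecules. On this footing the step has a 12.2 kcal/mol barrier at B3LYP-D3(BJ)/def2-SVP in the gas phase, in electronic energy, above the separated molecules. Its energy balance is a reaction energy of -33.4 kcal/mol at B3LYP-D3(BJ)/def2-SVP in the gas phase, in electronic energy, between the separate, relaxed molecules of the two sides.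

Now take the dispersion term away and keep the basis set. This single point gives a 19.5 kcal/mol barrier at B3LYP/def2-SVP//B3LYP-D3(BJ)/def2-SVP in the gas phase, in electronic energy, above the separated molecules. The balance here is a reaction energy of -26.3 kcal/mol at B3LYP/def2-SVP//B3LYP-D3(BJ)/def2-SVP in the gas phase, in electronic energy, between the separate, relaxed molecules of the two sides. At B3LYP-D3(BJ)/def2-SVP, in electronic energy, the D3(BJ) dispersion term lowers the barrier, counted from the separated molecules, by 7.3 kcal/mol.

Next, put the dispersion term back and change the basis set. The calculation now arrives at an 11.1 kcal/mol barrier at B3LYP-D3(BJ)/6-31G(d)//B3LYP-D3(BJ)/def2-SVP in the gas phase, in electronic energy, above the separated molecules. With it comes a reaction energy of -34.5 kcal/mol at B3LYP-D3(BJ)/6-31G(d)//B3LYP-D3(BJ)/def2-SVP in the gas phase, in electronic energy, between the separate, relaxed molecules of the two sides. Going from B3LYP-D3(BJ)/def2-SVP to B3LYP-D3(BJ)/6-31G(d)//B3LYP-D3(BJ)/def2-SVP, in electronic energy in the gas phase, lowers the barrier, counted from the separated molecules, by 1.1 kcal/mol.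

The next level changes both the functional and the basis set. For the same structures it assigns a 22.7 kcal/mol barrier at M06-2X/def2-TZVP//B3LYP-D3(BJ)/def2-SVP in the gas phase, in electronic energy, above the separated molecules. The two sides stand at a reaction energy of -31.6 kcal/mol at M06-2X/def2-TZVP//B3LYP-D3(BJ)/def2-SVP in the gas phase, in electronic energy, between the separate, relaxed molecules of the two sides. Going from B3LYP-D3(BJ)/def2-SVP to M06-2X/def2-TZVP//B3LYP-D3(BJ)/def2-SVP, in electronic energy in the gas phase, raises the barrier, counted from the separated molecules, by 10.5 kcal/mol.

The last two levels share one functional and differ in basis set. The first of them yields an 18.6 kcal/mol barrier at ωB97X-D/6-311+G(d,p)//B3LYP-D3(BJ)/def2-SVP in the gas phase, in electronic energy, above the separated molecules. Its balance is a reaction energy of -35.8 kcal/mol at ωB97X-D/6-311+G(d,p)//B3LYP-D3(BJ)/def2-SVP in the gas phase, in electronic energy, between the separate, relaxed molecules of the two sides. Going from B3LYP-D3(BJ)/def2-SVP to ωB97X-D/6-311+G(d,p)//B3LYP-D3(BJ)/def2-SVP, in electronic energy in the gas phase, raises the barrier, counted from the separated molecules, by 6.4 kcal/mol.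

The second of them yields a 21.6 kcal/mol barrier at ωB97X-D/def2-TZVP//B3LYP-D3(BJ)/def2-SVP in the gas phase, in electronic energy, above the separated molecules. For the whole step it has a reaction energy of -32.3 kcal/mol at ωB97X-D/def2-TZVP//B3LYP-D3(BJ)/def2-SVP in the gas phase, in electronic energy, between the separate, relaxed molecules of the two sides. Going from B3LYP-D3(BJ)/def2-SVP to ωB97X-D/def2-TZVP//B3LYP-D3(BJ)/def2-SVP, in electronic energy in the gas phase, raises the barrier, counted from the separated molecules, by 9.4 kcal/mol.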